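In `CC[c:6]1[n:3][n:4](CC)[c:9](=O)[o:5]1` an ethyl group sits on C6 and a second ethyl group sits on N4, while C9 carries a carbonyl oxygen outside the ring. N3 and O5 bear no substituent. The five-membered ring runs from C6 to N3, on to N4, on to C9, on to O5 and back to C6. The step as drawn is `CC[c:6]1[n:3][n:4](CC)[c:9](=O)[o:5]1>>CC[C:6]#[N+:3][N-:4]CC.O=[C:9]=[O:5]`. The step drawn here, read from left to right, is a loss of carbon dioxide from a 1,3,4-oxadiazol-2(3H)-one to a nitrile imine.

Two ring bonds break: C6-O5 and N4-C9. With these two cuts the ring opens at two places and its five atoms part into two fragments, one made of C9 and O5, the other of C6, N3 and N4. In the small fragment, C9-O5 rises to a double bond, and C9 now stands between two doubly bonded oxygens in `O=C=O`. The large fragment is the open chain `CC[C:6]#[N+:3][N-:4]CC`. Its new feature is a triple bond between C6 and N3, with C6 bearing the ethyl group on its other side. N3 now has a formal positive charge, and N4 has a formal negative charge and bears its ethyl group.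

Both barriers start from the reactant at its lowest located minimum; B3LYP-D3(BJ)/def2-SVP is the level of geometries, harmonic frequencies and energies alike; the gas is ideal, 1 atm, 298.15 K; in this class one molecule passes through the saddle point. A Gibbs free energy of activation adds to the electronic barrier the changes in zero-point energy, thermal enthalpy and, times minus the temperature, entropy. For this step the calculation gives 54.0 kcal/mol in electronic energy and 49.4 kcal/mol in free energy: its correction is -4.6 kcal/mol. -4.8 kcal/mol is the median correction over 111 of the class's steps, and -5.7 kcal/mol to -4.2 kcal/mol holds four in five of them; the step told here lies inside that range. With 4.8 kcal/mol taken off, the electronic barrier met the barrier in free energy within 0.9 kcal/mol in at least four of five counted steps; the same serves for a further step of the class. The rule's answer for this step is 49.2 kcal/mol, the calculated barrier 49.4 kcal/mol; they part by 0.2 kcal/mol: inside the margin.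

How often such an estimate holds was counted on some computed cases of the class; for further cases it may hold less often.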